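`C[CH:9]=[N+:5]=[N-:4].C[C:7]1=[CH:2]C(=O)OC1=O`

I start with the bonds. C9-C2 forms. N4-C7 forms. Those are the two new bonds, and no bond is cut outright.

Now the molecules. One reactant is `C[CH:9]=[N+:5]=[N-:4]`. C9 carries a methyl group and a hydrogen, N5 bears the formal positive charge, N4 the negative one. The other reactant is `C[C:7]1=[CH:2]C(=O)OC1=O`. C7 carries a methyl group, C2 a hydrogen, and each of them sits next to a carbonyl carbon of the anhydride ring.

What else must give way? C9-N5 drops to a single bond. C2-C7 drops to a single bond. The product is `C[C@H:9]1[N:5]=[N:4][C@@:7]2(C)C(=O)OC(=O)[C@@H:2]12`. At the saddle point the reacting atoms C9, N5, N4, C7 and C2 form a ring of five atoms.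

I need an energy convention now: what follows is electronic energy at B3LYP-D3(BJ)/def2-SVP in the gas phase wherever nothing else is named, with each barrier counted from the separated molecules. The saddle point and the minima on both sides were optimised at that level, and every other level is a single point on those geometries.

How high is the barrier at the geometry's own level? What does each other level do to it? What does the reaction energy come to?

I take the shifts before the barriers, one level at a time. Going from B3LYP-D3(BJ)/def2-SVP to B3LYP-D3(BJ)/def2-TZVP//B3LYP-D3(BJ)/def2-SVP, in electronic energy in the gas phase, raises the barrier, counted from the separated molecules, by 3.1 kcal/mol. Next, going from B3LYP-D3(BJ)/def2-SVP to PBE0-D3(BJ)/def2-TZVP//B3LYP-D3(BJ)/def2-SVP, in electronic energy in the gas phase, raises the barrier, counted from the separated molecules, by 1.6 kcal/mol. Then going from B3LYP-D3(BJ)/def2-SVP to M06-2X/def2-TZVP//B3LYP-D3(BJ)/def2-SVP, in electronic energy in the gas phase, raises the barrier, counted from the separated molecules, by 5.2 kcal/mol. To close the series, going from B3LYP-D3(BJ)/def2-SVP to ωB97X-D/def2-TZVP//B3LYP-D3(BJ)/def2-SVP, in electronic energy in the gas phase, raises the barrier, counted from the separated molecules, by 6.6 kcal/mol.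

Now the barriers themselves: on the geometries optimised at B3LYP-D3(BJ)/def2-SVP, the saddle point's and those of the minima on both sides, the barrier in electronic energy above the separated molecules in the gas phase comes to 2.4 kcal/mol at B3LYP-D3(BJ)/def2-SVP, 5.5 kcal/mol at B3LYP-D3(BJ)/def2-TZVP, 7.6 kcal/mol at M06-2X/def2-TZVP, 1.3 kcal/mol at PBE0-D3(BJ)/def2-SVP, 3.9 kcal/mol at PBE0-D3(BJ)/def2-TZVP and 9.0 kcal/mol at ωB97X-D/def2-TZVP.

The reaction energies get their own turn. At the geometry's own level the calculation finds a reaction energy of -30.2 kcal/mol in electronic energy between the separate, relaxed molecules of the two sides at B3LYP-D3(BJ)/def2-SVP in the gas phase. The single point next in line has a reaction energy of -25.4 kcal/mol in electronic energy between the separate, relaxed molecules of the two sides at B3LYP-D3(BJ)/def2-TZVP//B3LYP-D3(BJ)/def2-SVP in the gas phase. I go on to a reaction energy of -37.9 kcal/mol in electronic energy between the separate, relaxed molecules of the two sides at PBE0-D3(BJ)/def2-SVP//B3LYP-D3(BJ)/def2-SVP in the gas phase. Beside it stands a reaction energy of -34.7 kcal/mol in electronic energy between the separate, relaxed molecules of the two sides at PBE0-D3(BJ)/def2-TZVP//B3LYP-D3(BJ)/def2-SVP in the gas phase. Then comes a reaction energy of -31.9 kcal/mol in electronic energy between the separate, relaxed molecules of the two sides at M06-2X/def2-TZVP//B3LYP-D3(BJ)/def2-SVP in the gas phase. I finish with a reaction energy of -32.8 kcal/mol in electronic energy between the separate, relaxed molecules of the two sides at ωB97X-D/def2-TZVP//B3LYP-D3(BJ)/def2-SVP in the gas phase.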